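In the diene `Cl[C:8]1=[CH:4]C[CH:6]=[CH:5]1`, a five-membered ring, a chlorine sits on C8, directly next to the diene end C4. The other diene end, C6, bears one hydrogen and has C5, also bearing one hydrogen, as its neighbour. C4 bears one hydrogen too, and a methylene carbon joins C4 to C6. The partner `c1ccc([C:9](c2ccccc2)=[S:7])cc1` is thiobenzophenone: C9 bears two phenyl groups and is double-bonded to the sulfur S7. The whole step as drawn is `Cl[C:8]1=[CH:4]C[CH:6]=[CH:5]1.c1ccc([C:9](c2ccccc2)=[S:7])cc1>>Cl[C:8]1=[CH:5][C@H:6]2C[C@@H:4]1[C:9](c1ccccc1)(c1ccccc1)[S:7]2`. The step drawn here, read from left to right, is a hetero-Diels-Alder reaction of a diene with a thiocarbonyl compound.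

Two bonds form. C4-C9 joins the diene end next to the chlorine-bearing C8 to the thiocarbonyl carbon, and C6-S7 joins the other diene end to the sulfur. Within the diene, C4-C8 drops to a single bond, C5-C6 drops to a single bond, and C8-C5 rises to a double bond. In the partner, C9-S7 drops to a single bond. New in the product `Cl[C:8]1=[CH:5][C@H:6]2C[C@@H:4]1[C:9](c1ccccc1)(c1ccccc1)[S:7]2` is a six-membered ring of C4, C8, C5, C6, S7 and C9, with the methylene carbon as a one-atom bridge between C4 and C6. C4 now bears C9, C6 now bears S7, and C9 has the two phenyl groups, S7 and C4 as its four neighbours.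

Both barriers are electronic energies in the gas phase, counted from the separated molecules, on geometries from B3LYP-D3(BJ)/def2-SVP. 4.1 kcal/mol at B3LYP-D3(BJ)/def2-SVP, 10.4 kcal/mol at ωB97M-V/def2-TZVP: this step's barrier moves by +6.3 kcal/mol between the two. The class's own record, 148 steps computed alike: a median move of +6.1 kcal/mol, eight of ten from +3.9 kcal/mol to +7.2 kcal/mol: this step lies inside that span. The barrier at ωB97M-V/def2-TZVP of a next step computed alike is estimated by its barrier at B3LYP-D3(BJ)/def2-SVP with the class's median added, give or take 2.2 kcal/mol: the sum lay that near in eight of ten or more of the steps counted. Before anything is added, this step's two barriers stand 6.3 kcal/mol apart; after the median is added the sum, 10.2 kcal/mol, stands 0.2 kcal/mol away, within the allowance. This step is itself among the 148 steps counted.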